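The bonds to be made and broken between the labelled atoms stand in the reaction `CC(=O)OC[C:7](=[C:8]=[O:3])[C:9](C)=[O:5].CO[C:1]#[CH:4]>>CO[c:1]1[o:5][c:9](C)[c:7](COC(C)=O)[c:8](=[O:3])[cH:4]1`. The step drawn here, read from left to right, is a [4+2] cycloaddition of an alpha-oxoketene with an alkyne to a 4H-pyran-4-one. Two bonds form, O5-C1 and C8-C4, and none of the drawn bonds breaks outright. One reactant, `CC(=O)OC[C:7](=[C:8]=[O:3])[C:9](C)=[O:5]`, is a ketene: C8 is the central carbon of the cumulated unit, doubly bonded to O3 on one side and to C7 on the other. Besides C8, C7 carries two substituents: an acetoxymethyl group, attached through its methylene carbon, and an acetyl group, whose carbonyl carbon is C9 and whose carbonyl oxygen is O5. C9 also bears a methyl group. The other reactant, `[CH:4]#[C:1]OC`, is methoxyacetylene, a terminal alkyne: C1 carries the methoxy group through its oxygen, and C4 carries the one hydrogen. The chain O5, C9, C7, C8 supplies four atoms of the new ring, and the alkyne carbons C1 and C4 supply the other two. O5 bonds to the methoxy-bearing carbon C1, and C8 bonds to the hydrogen-bearing carbon C4. Along the chain, O5-C9 drops to a single bond, C9-C7 rises to a double bond and C7-C8 drops to a single bond, while C1-C4 passes from a triple bond to a double bond. The product, `CO[c:1]1[cH:4][c:8](=[O:3])[c:7](COC(C)=O)[c:9](C)[o:5]1`, holds a new six-membered ring in which O5 is the ring oxygen between C1 and C9; C1 keeps the methoxy group, C4 its hydrogen, C8 the carbonyl oxygen O3, C7 the acetoxymethyl group and C9 the methyl group. On geometries from B3LYP-D3(BJ)/def2-SVP throughout: electronic energies in the gas phase, with barriers from the separated molecules. At B3LYP/def2-SVP this step's barrier is 12.0 kcal/mol, at B3LYP-D3(BJ)/def2-SVP 5.3 kcal/mol: a move by -6.7 kcal/mol. Of its class 127 steps are computed alike: for them that move has a median of -6.0 kcal/mol, and eight of ten lie between -6.9 kcal/mol and -5.2 kcal/mol: this step lies inside that span. Add the class's median to a barrier at B3LYP/def2-SVP: in eight of ten or more of these steps the sum lay within 0.9 kcal/mol of the barrier at B3LYP-D3(BJ)/def2-SVP; on a next step of the class allow for as much. For this step too the sum came within the allowance: 6.0 kcal/mol, 0.7 kcal/mol from its barrier at B3LYP-D3(BJ)/def2-SVP; without the median added the miss is 6.7 kcal/mol; this step is itself among the 127 steps counted.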